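In `C[S@@+:2]([CH2:8][C:5](N1CCCC1)=[CH2:4])[CH2-:6]>>C[S:2][CH2:6][CH2:4][C:5](N1CCCC1)=[CH2:8]`, how high is the barrier, and how far does that number depend on the level of theory?

C4-C6 has to form and C8-S2 has to break, so begin with what those atoms hold. S2 carries the positive charge and is bound to a methyl group, to C6 and to C8. C6 carries the negative charge. C8 is joined to C5, and C5 bears the nitrogen of the five-membered ring and a double bond to C4. In the same step, C5-C8 rises to a double bond and C4-C5 drops to a single bond. The step drawn here, read from left to right, is a [2,3]-sigmatropic rearrangement of an allylic sulfonium or ammonium ylide.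

The saddle point and the minima on both sides were optimised at B3LYP-D3(BJ)/def2-SVP, and at the saddle point the reacting atoms C4, C5, C8, S2 and C6 form a ring of five atoms. Every other level is a single point on those geometries. Two questions are open. How high does the saddle point stand above the reactant? And how far apart are the numbers from one level to the next?

To fix the terms, energies are given in electronic energy at B3LYP-D3(BJ)/def2-SVP in the gas phase and a barrier is counted from the reactant at its lowest located minimum, unless something else is named. For this one saddle point, level after level on the same structures (the saddle point and the minima on both sides, from B3LYP-D3(BJ)/def2-SVP), the barrier in electronic energy above the reactant at its lowest located minimum in the gas phase reads 2.4 kcal/mol at B3LYP-D3(BJ)/def2-SVP, 3.3 kcal/mol at B3LYP/6-31G(d), 4.3 kcal/mol at B3LYP-D3(BJ)/def2-TZVP, 5.4 kcal/mol at M06-2X/6-311+G(d,p), 7.4 kcal/mol at M06-2X/def2-TZVP and 8.4 kcal/mol at ωB97M-V/def2-TZVP.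

The product has S2 bound to its methyl group and to C6. How does it stand against the reactant? The calculation gives a reaction energy of -55.7 kcal/mol at B3LYP-D3(BJ)/def2-SVP in the gas phase, in electronic energy, between the reactant and the product, each at its lowest located minimum and a reaction energy of -58.0 kcal/mol at B3LYP/6-31G(d)//B3LYP-D3(BJ)/def2-SVP in the gas phase, in electronic energy, between the reactant and the product, each at its lowest located minimum. Next comes a reaction energy of -49.0 kcal/mol at B3LYP-D3(BJ)/def2-TZVP//B3LYP-D3(BJ)/def2-SVP in the gas phase, in electronic energy, between the reactant and the product, each at its lowest located minimum. Then there is a reaction energy of -57.6 kcal/mol at M06-2X/6-311+G(d,p)//B3LYP-D3(BJ)/def2-SVP in the gas phase, in electronic energy, between the reactant and the product, each at its lowest located minimum, beside a reaction energy of -52.2 kcal/mol at M06-2X/def2-TZVP//B3LYP-D3(BJ)/def2-SVP in the gas phase, in electronic energy, between the reactant and the product, each at its lowest located minimum. The series closes with a reaction energy of -52.5 kcal/mol at ωB97M-V/def2-TZVP//B3LYP-D3(BJ)/def2-SVP in the gas phase, in electronic energy, between the reactant and the product, each at its lowest located minimum.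

Back to the barrier: how far does each single point lie from the value at B3LYP-D3(BJ)/def2-SVP, and which way? First, set against B3LYP-D3(BJ)/def2-SVP, B3LYP/6-31G(d)//B3LYP-D3(BJ)/def2-SVP moves the barrier, counted from the reactant at its lowest located minimum, by 0.9 kcal/mol: the two values count as about the same; both barriers are in electronic energy in the gas phase. Next, set against B3LYP-D3(BJ)/def2-SVP, B3LYP-D3(BJ)/def2-TZVP//B3LYP-D3(BJ)/def2-SVP raises the barrier, counted from the reactant at its lowest located minimum, by 1.9 kcal/mol; both barriers are in electronic energy in the gas phase. Then, set against B3LYP-D3(BJ)/def2-SVP, M06-2X/6-311+G(d,p)//B3LYP-D3(BJ)/def2-SVP raises the barrier, counted from the reactant at its lowest located minimum, by 3.0 kcal/mol; both barriers are in electronic energy in the gas phase. After that, set against B3LYP-D3(BJ)/def2-SVP, M06-2X/def2-TZVP//B3LYP-D3(BJ)/def2-SVP raises the barrier, counted from the reactant at its lowest located minimum, by 5.0 kcal/mol; both barriers are in electronic energy in the gas phase. Finally, set against B3LYP-D3(BJ)/def2-SVP, ωB97M-V/def2-TZVP//B3LYP-D3(BJ)/def2-SVP raises the barrier, counted from the reactant at its lowest located minimum, by 6.0 kcal/mol; both barriers are in electronic energy in the gas phase.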